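Look at the partners as drawn. You have `C[C:2](C)=[N+:6]=[N-:9]`, with two methyl groups on C2, and `CCC(=O)[C:8](C)=[CH2:1]`, with a methyl group and a propanoyl group on C8 and the bare methylene carbon C1 at the other end of the double bond. In the second member, `C[C:8](C1CCC1)=[CH2:1]`, a cyclobutyl ring stands on C8 where the propanoyl group stood, and everything else stays as drawn. What has to happen? The whole change reads `C[C:2](C)=[N+:6]=[N-:9].CCC(=O)[C:8](C)=[CH2:1]>>CCC(=O)[C@:8]1(C)[C:2](C)(C)[N:6]=[N:9][CH2:1]1`: C2-C8 forms, N9-C1 forms, and the product holds a ring of five atoms. Where does the varied group sit? On C8, an atom that takes on a new bond.

What would you expect from the structures alone? The forecaster judged that a dialkyl diazo compound would be a strongly nucleophilic dipole. The forecaster expected a methyl group and a cyclobutyl ring to leave the alkene unactivated toward that dipole. The forecaster argued that the conjugated ketone of the propanoyl member would lower the empty orbital of the alkene. It concluded that the propanoyl member would have the lower barrier, and that the margin would be moderate.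

The level is ωB97M-V/def2-TZVP//B3LYP-D3(BJ)/def2-SVP in the gas phase, the energies are given in electronic energy and a barrier is counted from the separated molecules, unless something else is named. The blind forecast that the propanoyl member would have the lower barrier holds: the barrier in electronic energy above the separated molecules at ωB97M-V/def2-TZVP//B3LYP-D3(BJ)/def2-SVP in the gas phase for the cyclobutyl member, 17.9 kcal/mol, is higher than that for the propanoyl member, 10.7 kcal/mol. On the margin, the blind forecast of 3.0 kcal/mol for the gap by which the propanoyl member would lie below the other, both barriers taken in electronic energy above the separated molecules at ωB97M-V/def2-TZVP//B3LYP-D3(BJ)/def2-SVP in the gas phase, came out 4.2 kcal/mol too small. With the group on C8 exchanged, the barrier in electronic energy above the separated molecules at ωB97M-V/def2-TZVP//B3LYP-D3(BJ)/def2-SVP in the gas phase of the cyclobutyl member lies 7.2 kcal/mol above that of the propanoyl member. For the method that made the geometries, the barrier in electronic energy above the separated molecules at B3LYP-D3(BJ)/def2-SVP in the gas phase for the cyclobutyl member, 14.1 kcal/mol, is higher than that for the propanoyl member, 7.5 kcal/mol.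

Now look at each transition state. The bond orders are of Wiberg's kind, in the IAO basis and the charges are IAO charges, at B3LYP-D3(BJ)/def2-SVP. The transition state is early in both members. Start at C8, where the change was made: how far has C2-C8 come? The two members are about the same in the share of its change in bond order that C2-C8 has made and the charge on N9, all at the transition state. And N9-C1, at the methylene end? The share of its change in bond order that N9-C1 has made at the transition state of the propanoyl member, 44%, is larger than that at the transition state of the cyclobutyl member, 35%. Taking the cyclobutyl member by itself, N9-C1 and C2-C8 are about equally far along at the transition state of the cyclobutyl member.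

Where does the step end? The reaction energy in electronic energy between the separate, relaxed molecules of the two sides at ωB97M-V/def2-TZVP//B3LYP-D3(BJ)/def2-SVP in the gas phase for the propanoyl member, -38.8 kcal/mol, and that for the cyclobutyl member, -39.4 kcal/mol, are about the same.

Now the carbons themselves, member against member. At the carbon of the dipole, the charge on C2 at the transition state of the propanoyl member, 0.06 e, is more positive than that at the transition state of the cyclobutyl member, 0.02 e. On the carbon that carries the varied group, the charge on C8 at the transition state of the cyclobutyl member, -0.01 e, is more positive than that at the transition state of the propanoyl member, -0.07 e. At the methylene end, the charge on C1 at the transition state of the propanoyl member, -0.27 e, is more positive than that at the transition state of the cyclobutyl member, -0.31 e. Does the charge on C1 go along with the barrier here?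

In this pair the lower barrier in electronic energy above the separated molecules at ωB97M-V/def2-TZVP//B3LYP-D3(BJ)/def2-SVP in the gas phase goes with the less negative charge on C1 at the transition state.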